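`N#C[C:9]#[C:8][CH2:4][OH:1]`

Straight off the drawing: a hydroxyl group sits on C4, a cyano group sits on C9, and the alkyne C8-C9 lies between the two carbons that carry them: `N#C[C:9]#[C:8][CH2:4][OH:1]>>N#C[C:9](=[C:8]=[CH2:4])[OH:1]`. The bonds that change in this step: a carbon-oxygen bond forms, a carbon-oxygen bond breaks, a carbon-carbon single bond becomes a double bond and a carbon-carbon triple bond becomes a double bond; the members of its class, steps that start from one molecule, drawn from two public data sets and recomputed here, share this pattern. In the steps of one class the same bonds change and the same ones share an atom; the members have at most 8 non-hydrogen atoms.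

Reactant first. `N#C[C:9]#[C:8][CH2:4][OH:1]` is a propargylic alcohol with a chain of four carbons, counting the nitrile carbon. C4 is a methylene carbon holding O1 as its hydroxyl oxygen, and its one carbon neighbour is C8. C8 carries no substituent at all, just its two carbon neighbours, C4 and C9. C9 is the alkyne carbon joined to the cyano group. Along the chain, O1 and C9 are three bonds apart. In this one step the hydroxyl group passes from C4 to C9 within the same molecule: O1-C4 breaks and O1-C9 forms. C8-C9 drops from a triple to a double bond, and C4-C8 rises to a double bond. At the saddle point O1, C4, C8 and C9 form a ring of four atoms. The product `[CH2:4]=[C:8]=[C:9]([OH:1])C#N` is an allene with a terminal methylene at C4, and C9 now bears the hydroxyl group and the cyano group.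

Electronic energies in the gas phase, barriers from the minimum at the reactant end of the path; both levels on geometries from B3LYP-D3(BJ)/def2-SVP. From B3LYP/def2-SVP to B3LYP-D3(BJ)/def2-SVP this step's barrier goes from 71.3 kcal/mol to 70.5 kcal/mol: by -0.8 kcal/mol. For that change the class's median is -0.8 kcal/mol over 34 steps computed alike; eight of ten lie between -1.4 kcal/mol and -0.5 kcal/mol; this step lies inside that span. With the median of the class added, the barrier at B3LYP/def2-SVP met the one at B3LYP-D3(BJ)/def2-SVP within 0.6 kcal/mol in eight of ten or more of the counted steps; the same sum and allowance serve for a next step computed alike. If nothing is added, this step's barrier at B3LYP/def2-SVP is 0.8 kcal/mol off the one at B3LYP-D3(BJ)/def2-SVP; once the median is added the distance is 0.0 kcal/mol (the sum: 70.5 kcal/mol): within the allowance. This step belongs to the 34 steps counted.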